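Study notes, starting with the groups at the reacting atoms in this step: `Fc1ccc(-c2cc[n:1]cc2)cc1.C[C:9](=[O:8])[O:4][OH:5]>>Fc1ccc(-c2cc[n+:1]([O-:5])cc2)cc1.C[C:9]([OH:8])=[O:4]`.

As drawn, from left to right, this step is an oxidation of a pyridine at nitrogen to its N-oxide by a peracid.

N1 is the ring nitrogen of the pyridine, with a ring carbon on each side, each of those carbons carrying one hydrogen, and no further group on N1 itself. The carbon across the ring from N1 carries the para-fluorophenyl group. In the peracid, C9 carries a methyl group, a double bond to O8 and a single bond to O4. O4 is bonded to O5, and O5 carries H5 at the end of the chain.

On the product side, N1-O5 forms and O5-O4 breaks. N1 then bears a formal plus charge and O5 a formal minus charge, with N1 as the one partner of O5. H5 passes from O5 to O8: O5-H5 breaks and H5-O8 forms. The rest of the peracid becomes acetic acid, where C9-O8 drops to a single bond and O4-C9 rises to a double bond. O8 ends up as the hydroxyl oxygen bearing the former H5 and O4 as the carbonyl oxygen on C9.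

Nothing was optimised in a solvent model: the gas-phase geometries are kept, and the energy in such a model is computed on them as they are; all barriers rest on electronic energies from B3LYP-D3(BJ)/def2-SVP; as its zero a barrier has the separated molecules. From the gas phase to a conductor-like polarizable continuum model of acetonitrile this step's barrier goes from 12.2 kcal/mol to 7.2 kcal/mol, a shift of -5.0 kcal/mol with the change of medium. Looking at all 56 counted steps of this class, the median of the shifts is -4.6 kcal/mol, and -5.3 kcal/mol to -3.6 kcal/mol is the span of eight in ten; this step is one of the counted; it lies within that span. Should a further step of the class come up, the estimate of the barrier in the conductor-like model of acetonitrile is the value in the gas phase less 4.6 kcal/mol, plus or minus 1.0 kcal/mol, the span's greatest distance from the median; that margin is on the change of medium alone. This step's barrier by the rule is 12.2 kcal/mol less 4.6 kcal/mol, which is 7.6 kcal/mol, and the calculation in the conductor-like model of acetonitrile has 7.2 kcal/mol, so that 0.4 kcal/mol lies between the two, inside the margin; with nothing taken off the gap would be 5.0 kcal/mol.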